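`COC(=O)C[N+:3](=[CH2:8])[B-:2](F)(F)[CH2:7]/[CH:5]=[CH:1]/C`

Two bonds have to change in this step: C1-C8 forms and C7-B2 breaks. The reaction as drawn is `COC(=O)C[N+:3](=[CH2:8])[B-:2](F)(F)[CH2:7]/[CH:5]=[CH:1]/C>>COC(=O)C[N:3]([CH2:8][C@H:1](C)[CH:5]=[CH2:7])[B:2](F)F`. The step drawn here, read from left to right, is a transfer of the allyl group from boron to the imine carbon within the adduct of an allylborane with an imine, over a ring of six, giving an aminoborane.

Walk through the left-hand structure atom by atom. N3 carries the formal plus charge and has three partners: a double bond to C8, a single bond to B2, and a methylene that leads to the methyl ester group. B2 carries the formal minus charge and holds two fluorines, N3 and C7. C7 is a methylene joined to C5, C5 is double-bonded to C1, and C1 carries a methyl group and one hydrogen. C8 is a plain methylene on the end of its double bond to N3. Trace the chain C8, N3, B2, C7, C5, C1 and its two ends are C8 and C1, so a bond between them closes a ring of six.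

On the right-hand side the formal charges are gone. N3 and B2 are both neutral, and B2 keeps its two fluorines and its bond to N3. C1 now holds the methyl group and is a stereocentre joined to C8. C5-C7 rises to a double bond, so the chain ends in a vinyl group. C1-C5 drops to a single bond, and N3-C8 drops to a single bond as well. For anyone planning this step, the allyl group reaches C8 through C1 and not through C7.

For every energy that comes, unless something else is named, an energy here is an electronic energy at B3LYP-D3(BJ)/def2-SVP in the gas phase and a barrier is counted from the minimum at the reactant end of the path. This step's numbers are for its boat transition state, which lies above the chair. For the bonds, by bond order is meant the Wiberg bond order in the IAO basis, by charge the IAO charge.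

Where on the path does the transition state lie? The transition state is reached at 50% of the stretch of the path in which the bonds change. The atoms to look at there are C8 and C1, and C7 and B2: 50% of the way along the stretch of the path in which the bonds change, the electronic energy at B3LYP-D3(BJ)/def2-SVP in the gas phase lies 11.0 kcal/mol above the minimum at the reactant end of the path; C1-C8 measures 2.11 Å (bond order 0.44), C7-B2 measures 1.90 Å (0.53).

How high is that climb? The calculation gives an 11.0 kcal/mol barrier above the minimum at the reactant end of the path, in electronic energy at B3LYP-D3(BJ)/def2-SVP in the gas phase. Beside it stands a 15.4 kcal/mol barrier above the minimum at the reactant end of the path, in electronic energy at ωB97M-V/def2-TZVP//B3LYP-D3(BJ)/def2-SVP in the gas phase.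

How far have the two bonds come at the transition state? Early or late is judged here by the bond orders: on average the two forming and breaking bonds have come 42% of their way at the transition state (early under 40%, late over 60%), which makes it central; the place on the way, in per cent of the stretch, is a second measure. The path runs in one stage.

Do C1-C8 and C7-B2 change together, or one after the other? Along the path C1-C8 and C7-B2 change together.

Now look again at C1-C8 and C7-B2: 97% of the way along the stretch of the path in which the bonds change, the electronic energy at B3LYP-D3(BJ)/def2-SVP in the gas phase lies 13.5 kcal/mol below the minimum at the reactant end of the path; C1-C8 measures 1.60 Å (bond order 0.93), C7-B2 measures 2.51 Å (0.06). The point at 97% of that stretch is not the path's end: its energy stands 10.3 kcal/mol above the minimum at the product end of the path. The step has a reaction energy that comes to -23.8 kcal/mol between the minima at the two ends of the path, in electronic energy at B3LYP-D3(BJ)/def2-SVP in the gas phase.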